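`O=[C:4]=[CH:6]Br.C[Si](C)(C)CC[CH:1]=[O:9]`

Start with the drawing. C1 is the aldehyde carbon of `C[Si](C)(C)CC[CH:1]=[O:9]`, O9 is its oxygen, and a two-carbon chain ending in a trimethylsilyl group sits on C1. C4 is the central carbon of the ketene and C6 is its end carbon. C6 carries the one group that differs: bromine in `O=C=CBr`, fluorine in `O=C=CF`. The whole step for the bromo member, as drawn: `O=[C:4]=[CH:6]Br.C[Si](C)(C)CC[CH:1]=[O:9]>>C[Si](C)(C)CC[C@H:1]1[C@@H:6](Br)[C:4](=O)[O:9]1`. Two bonds form, C6-C1 and C4-O9. C6-C4 drops to a single bond, and C1-O9 drops to a single bond as well. The product `C[Si](C)(C)CC[C@@H:1]1[O:9][C:4](=O)[C@@H:6]1Br` has a four-membered ring. The halogen sits directly on an atom that gains a bond, and C4 next door gains one too.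

The forecaster pictured O9 closing onto C4 with negative charge gathering on C6. It reasoned that both halogens would pull on C4 and help the oxygen attack. The forecaster argued that the tight lone pairs of fluorine would destabilise a negative charge next to them. Bromine should spread and stabilise that charge through its polarisability. The forecaster judged this carbanion effect to outweigh the pull on C4. The forecaster expected the bromo member to have the lower barrier, and it guessed a figure for the gap.

Energies now, with the convention written down once: barriers are counted from the separated molecules; unless something else is named they are given in electronic energy, in the gas phase, at ωB97M-V/def2-TZVP//B3LYP-D3(BJ)/def2-SVP. The blind forecast that the bromo member would have the lower barrier does not hold: the barrier in electronic energy above the separated molecules at ωB97M-V/def2-TZVP//B3LYP-D3(BJ)/def2-SVP in the gas phase for the bromo member, 17.1 kcal/mol, is higher than that for the fluoro member, 11.5 kcal/mol. For the gap, the blind forecast of 1.5 kcal/mol for the gap by which the bromo member would lie below the other, both barriers taken in electronic energy above the separated molecules at ωB97M-V/def2-TZVP//B3LYP-D3(BJ)/def2-SVP in the gas phase, came out 7.1 kcal/mol too large. Stated as a plain difference, the barrier in electronic energy above the separated molecules at ωB97M-V/def2-TZVP//B3LYP-D3(BJ)/def2-SVP in the gas phase of the bromo member lies 5.6 kcal/mol above that of the fluoro member.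

Then the transition states, one bond at a time. Bond orders are Wiberg bond orders in the IAO basis and charges are IAO charges, at B3LYP-D3(BJ)/def2-SVP. The halogen stands on C6. The bond to ask about next is C6-C1. In the optimised structures, C6-C1 at the transition state of the fluoro member, 2.41 Å, is longer than that bond at the transition state of the bromo member, 2.33 Å. At the oxygen end of the new ring, C4-O9 at the transition state of the fluoro member, 1.81 Å, is longer than that bond at the transition state of the bromo member, 1.76 Å. For the position on the path, the transition state is early in both members.

Now the charges. On the carbon that carries the halogen, the charge on C6 at the transition state of the bromo member, -0.39 e, is more negative than that at the transition state of the fluoro member, -0.04 e. On the central ketene carbon, the charge on C4 at the transition state of the bromo member, 0.45 e, is more positive than that at the transition state of the fluoro member, 0.41 e. The aldehyde atoms get one line: the two members are about the same in the charge on C1 and the charge on O9, all at the transition state.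

At the end of the step, the reaction energy in electronic energy between the separate, relaxed molecules of the two sides at ωB97M-V/def2-TZVP//B3LYP-D3(BJ)/def2-SVP in the gas phase for the fluoro member, -46.7 kcal/mol, is lower than that for the bromo member, -38.3 kcal/mol. For a second pair of barriers, the barrier in electronic energy above the separated molecules at B3LYP-D3(BJ)/def2-SVP in the gas phase for the bromo member, 13.3 kcal/mol, is higher than that for the fluoro member, 8.5 kcal/mol.

How does the barrier go with the C6-C1 distance at the transition state?

In this pair the lower barrier in electronic energy above the separated molecules at ωB97M-V/def2-TZVP//B3LYP-D3(BJ)/def2-SVP in the gas phase goes with the longer C6-C1 distance at the transition state.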